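`F[C:8]F.C[C:2](C)=[CH:1]c1ccoc1>>C[C:2]1(C)[C:8](F)(F)[C@H:1]1c1ccoc1`

`F[C:8]F.C[C:2](C)=[CH:1]C(=O)C(F)(F)F>>C[C:2]1(C)[C:8](F)(F)[C@@H:1]1C(=O)C(F)(F)F`

One class holds both reactions shown: taken from left to right as drawn, either one is an addition of a singlet carbene to an alkene (cyclopropanation).

One change only between the two reactions: the group on C1, a 3-furyl ring in the 3-furyl member and a trifluoroacetyl group in the trifluoroacetyl member. Left-hand side, both members: two separate molecules. One is the carbene, with two fluorine atoms on C8. The other is an alkene with the double bond C2-C1, where C2 carries two methyl groups and C1 carries one hydrogen and the varied group. Right-hand side, both members: one molecule with a three-membered ring. C1, C2 and C8 make up that ring. Bonds the right-hand side has and the left-hand side lacks: C8-C2 and C8-C1, so two bonds form. What is gone is the double bond between C2 and C1: C2-C1 drops to a single bond. Note where the varied group sits: directly on C1, an atom whose bonds change, on both sides of each reaction. In the 3-furyl member a ring carbon is bound to C1, with the ring oxygen beyond it. In the trifluoroacetyl member the carbonyl carbon is bound to C1, with the trifluoromethyl group beyond it.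

Two reaction energies within 1.0 kcal/mol of each other are too close to call; otherwise the more negative one is named as the lower; structures are not part of the comparison: reactants and products are those of B3LYP-D3(BJ)/def2-SVP, and so are the harmonic frequencies; neither the level nor the medium changes: each number is a reaction energy at B3LYP-D3(BJ)/def2-SVP in the gas phase; for both members the reaction energy is taken between the separate, relaxed molecules of the two sides, right-hand side less left-hand side; each free energy is that of ideal gases at 1 atm and 298.15 K; a product that is one molecule has less free motion than the two reactants had, and only the free energy counts that loss of entropy.

In electronic energy the 3-furyl member shows a reaction energy of -54.0 kcal/mol, the trifluoroacetyl member one of -51.1 kcal/mol: a difference of 2.9 kcal/mol, and the 3-furyl member lies lower.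

In free energy the reaction energy of the 3-furyl member is -37.2 kcal/mol and that of the trifluoroacetyl member -33.9 kcal/mol; the difference comes to 3.3 kcal/mol, and the lower value belongs to the 3-furyl member.

Subtracting the 3-furyl member's reaction energy from the trifluoroacetyl member's gives the energy of a formal exchange: the trifluoroacetyl member's reaction forwards, the 3-furyl member's backwards.

On going from electronic energy to free energy the reaction energy of the 3-furyl member shifts by +16.8 kcal/mol, the one of the trifluoroacetyl member by +17.2 kcal/mol: the difference goes from +2.9 kcal/mol to +3.3 kcal/mol, a change of 0.4 kcal/mol.

Within the class (108 counted pairs from 79 reactions), the median shift of a reaction energy is 16.6 kcal/mol in size, the median change of a difference 0.3 kcal/mol; eight in ten differences change by 0.6 kcal/mol or less; of 67 pairs with a lower member in electronic energy, that member is still the lower in free energy in 61, the other one in none, and the call is too close in 6; this pair was itself counted for the class.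

For one more pair from the class, the difference in electronic energy is kept as the estimate in free energy, with 0.6 kcal/mol either way covering eight cases out of ten; the lower member stays the lower in 61 of 67 pairs that can be ranked; a difference changes by 0.3 kcal/mol in the median, a reaction energy on its own shifts by 16.6 kcal/mol: at least twice as much; the 0.6 kcal/mol reflects how the differences scatter, not how accurate the harmonic treatment is.

For this pair the rule is off by 0.4 kcal/mol, a miss within the 0.6 kcal/mol that covers eight pairs in ten; the ranking is the same both times: the 3-furyl member lies lower in electronic energy and in free energy.

How often such an estimate holds was counted on some computed cases of the class; for further cases it may hold less often.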